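`CC(C)(C)O[C:2]1=[C:3](Cl)[C:9](=[O:1])[C:5](=[O:8])[O:7]1`

As drawn, the reactant carries a tert-butoxy group on C2, attached through its oxygen, and a chlorine atom on C3, while C9 and C5 each bear a carbonyl oxygen, O1 and O8 respectively, and O7 is the ring oxygen that joins C5 to C2. The reaction, with these labels, is `CC(C)(C)O[C:2]1=[C:3](Cl)[C:9](=[O:1])[C:5](=[O:8])[O:7]1>>CC(C)(C)O[C:2]([C:3](Cl)=[C:9]=[O:1])=[O:7].[C-:5]#[O+:8]`. As drawn, from left to right, this step is a loss of carbon monoxide from a furan-2,3-dione to an alpha-oxoketene.

The reactant `CC(C)(C)O[C:2]1=[C:3](Cl)[C:9](=[O:1])[C:5](=[O:8])[O:7]1` is a five-membered ring of four carbons and one oxygen. The one double bond inside this ring joins C2 to C3, and the two carbonyl carbons, C9 and C5, stand side by side. None of the five ring atoms bears a hydrogen. The tert-butyl carbon and its three methyl groups stand beyond the oxygen on C2, and none of their bonds changes in this step.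

Two bonds break, O7-C5 and C5-C9, and these are the two ring bonds of C5. No bond forms between atoms that were unbonded in the reactant. In the reactant, C5 has three bonded neighbours, O7, O8 and C9; in the small product it has one, O8. That product is carbon monoxide, `[C-:5]#[O+:8]`, in which C5-O8 rises to a triple bond as drawn, with the formal negative charge on C5 and the formal positive charge on O8.

The remaining atoms open into the chain of the alpha-oxoketene `CC(C)(C)O[C:2](=[O:7])[C:3](Cl)=[C:9]=[O:1]`, which runs from O7 through C2 and C3 to C9 and O1. O7-C2 rises to a double bond, and C2 becomes the carbonyl carbon of an ester group. C3-C2 drops to a single bond. C9-C3 rises to a double bond, and C9 is then bonded to C3 and O1 alone. The drawn double bond to O1 appears on both sides of the arrow. C2 has three neighbours on both sides: the tert-butoxy oxygen, C3 and O7. C3 likewise keeps three: C2, C9 and the chlorine atom.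

The drawings fix which bonds change; they give neither the order of events nor any energy. Neither product contains a ring, and the chlorine atom and the tert-butoxy group stay where they were drawn, on C3 and on C2.

At B3LYP-D3(BJ)/def2-SVP in the gas phase: electronic energies, counted from the minimum at the reactant end of the path; a bond's progress is the share made of its change in Wiberg bond order between the path's two ends. 21.5 kcal/mol is the barrier, +11.5 kcal/mol the reaction energy. The saddle point in numbers: O7-C5 2.14 Å (bond order 0.20) and C5-C9 2.05 Å (bond order 0.37). The 158 steps of its class, computed alike, have a median of 69% for how far the two breaking bonds have come at the saddle point, and eight of ten lie between 65% and 74%; here it is 69% on the mean: this step lies inside that span. Cut in two at their median reaction energy, +18.8 kcal/mol, these steps part so: the less uphill half has its saddle points at a median of 67%, the other half at 72%: in this class the bonds have come less far at the saddle points of the less uphill steps; this step is of the less uphill half. Taken class by class, 87 classes computed alike: the classes' saddle points lie at a median of 27% in the third with the most downhill median reaction energies (-107.9 kcal/mol to -31.5 kcal/mol), 39% in the middle third, 51% in the third at the uphill end (-9.5 kcal/mol to +39.7 kcal/mol); this step's class, at +18.8 kcal/mol, belongs to the last third; for related steps textbooks know this direction, the more downhill the earlier the saddle point, as the Hammond postulate. In 78 of every 100 steps of this step's class the bond that stands in O7-C5's place is further along at the saddle point than the one in C5-C9's, in 0 the other way round; in 22 the two are level or no call can be made; in this step O7-C5 is the further along. Within 5 points of the median of this step's class: there lie eight of ten or more of its steps, and so much a next step of the class has to allow for; less far the less uphill that next step is.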